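`CC(=O)Oc1cccc([C:9]#[N+:3][S-:7])c1.Br[C:1]#[CH:4]`

Two bonds have to be made, C9-C4 and S7-C1, and both form in the same step. Nothing breaks outright. C9-N3 and C4-C1 both stay in place as links: each is drawn as a triple bond in its reactant and as a ring bond in the product.

The structures, so I can find this again later: `CC(=O)Oc1cccc([C:9]#[N+:3][S-:7])c1.Br[C:1]#[CH:4]>>CC(=O)Oc1cccc(-[c:9]2[n:3][s:7][c:1](Br)[cH:4]2)c1`.

Now the partners, one at a time. The first is `CC(=O)Oc1cccc([C:9]#[N+:3][S-:7])c1`, a benzene ring with two substituents standing meta to each other. One is an acetoxy group, joined to the ring through its ester oxygen. The other is the reacting unit, a linear-drawn chain of three atoms: C9 sits on the ring, N3 is triple-bonded to C9 and carries the formal plus charge, and S7 is the end atom with the formal minus charge. S7 and N3 carry no other substituent. The aryl group is the one group attached directly to this chain, at C9.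

The second partner is `[CH:4]#[C:1]Br`, bromoethyne. Its two carbons are C1, which bears the bromine, and C4, which bears the hydrogen.

So the ends of the chain, C9 and S7, meet the two alkyne carbons, with C4 going to C9 and C1 going to S7.

The product is `CC(=O)Oc1cccc(-[c:9]2[cH:4][c:1](Br)[s:7][n:3]2)c1`, an isothiazole: a five-membered ring with sulfur and nitrogen bonded side by side. Going round it: C9, N3, S7, C1, C4, and back to C9.

Where everything ends up: the bromine stays on C1, which is now the ring carbon next to S7. The hydrogen stays on C4, the ring carbon between C1 and C9. The aryl group stays on C9, next to N3, and its acetoxy group comes through unchanged, still meta on the benzene ring.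

As drawn, this reaction is a 1,3-dipolar cycloaddition of a nitrile sulfide to an alkyne; a card of that class is counted over 41 such reactions that we have computed ourselves, each with a path that joins its two ends; all of them are computed here along the path that bonds the substituted carbon of the alkyne to the sulfur end of the dipole, and pair a nitrile sulfide with a terminal alkyne; this reaction, of which the same holds, is not among them. At ωB97M-V/def2-TZVP//B3LYP-D3(BJ)/def2-SVP in the gas phase, all energies are electronic; a barrier counts from the separated molecules. On the card the middle eight tenths of the barriers run from 5.6 kcal/mol to 11.5 kcal/mol, around a median of 8.4 kcal/mol: that median is the estimate for this reaction. As an estimate for a member left out, the median of the others has a mean absolute error of 1.9 kcal/mol; for 44% of the members it lies within two kcal/mol. This reaction's calculated barrier is 11.1 kcal/mol. Against the card's middle eight tenths this barrier lies inside the span. At 2.7 kcal/mol too low, the estimate's miss is larger than the card's mean error of 1.9 kcal/mol. At the saddle point, for C9-C4 the card's middle eight tenths run from 2.16 Å to 2.36 Å; the median of all, 2.24 Å, is the estimate; the calculated length, 2.32 Å, lies 0.08 Å from it; for S7-C1 the card's middle eight tenths run from 2.71 Å to 3.32 Å; the median of all, 2.85 Å, is the estimate; the calculated length, 2.77 Å, lies 0.08 Å from it. S7-C1 is the longer of the two forming bonds in the card's estimate and in the calculation alike. As judged by how far its bonds have changed, the saddle point is early.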